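Question: for the cycloaddition `C[C:6](=[CH2:8])[C:4](C)=[O:1].C1[CH:7]=[CH:5]1>>C[C:6]1=[C:4](C)[O:1][C@@H:5]2C[C@@H:7]2[CH2:8]1`, what would a reader of the bare structures forecast for the barrier, for the two new bond lengths and for the position of the transition state, and what does the calculation return on each point?

The forecaster could see the two drawn reactants, the drawn product, the list of bonds that change, and the level and the medium of the calculation. It could see no energy, no optimised geometry and no bond order. To fix the names, partner A is `[CH2:8]=[C:6](C)[C:4](C)=[O:1]`, which bears O1, C4, C6 and C8, and partner B is `[CH:5]1=[CH:7]C1`, which bears C5 and C7. As drawn, C8-C7 forms and O1-C5 forms, and a six-membered ring containing oxygen closes beside the three-membered ring, which stays intact. Within partner A the double bond C8-C6 drops to a single bond, the carbonyl bond C4-O1 drops to a single bond, and C6-C4 rises to a double bond. In partner B the ring double bond C7-C5 drops to a single bond. The six reacting atoms make up a ring of six atoms at the transition state, and the path treated is the exo one.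

The forecaster reasoned that electron density would flow from the three-membered alkene toward the enone. It thought that C8 should carry the larger share of the enone's accepting orbital. On that ground it expected the carbon-carbon contact to be the tighter of the two at the saddle point, and it expected the carbon-oxygen contact to be clearly the longer one. The forecaster argued that two sigma bonds bought with two pi bonds, along with the opening of the ring double bond, would release a great deal of energy. From that release and from the reactivity of the small-ring alkene it expected an early transition state with long forming bonds. The forecaster assumed that the complex of the two partners would be weakly bound, and it expected the climb from that complex to be an easy one.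

Now the calculation, geometry first. The optimised saddle point has C8-C7 measuring 2.13 Å at the transition state; the forecast of 2.12 Å for C8-C7 was 0.01 Å too short, which counts as a hit. The other new contact is found with O1-C5 measuring 2.22 Å. On this carbon-oxygen distance, the forecast of 2.52 Å for O1-C5 was 0.30 Å too long. The saddle point carries a single imaginary frequency of 440i cm-1, and the path runs in one stage.

The next question is how far the bonds have come. A convention is needed here: by bond order is meant the Wiberg bond order in the IAO basis, by charge the IAO charge, at B3LYP-D3(BJ)/def2-SVP. Along the carbon-carbon contact, C8-C7 has made 37% of its change in bond order at the transition state, and O1-C5 has made 23% of its change in bond order. For the pair, the two forming bonds have made 30% of their change in bond order on average. Turning to the position of the saddle point along the path: the blind forecast that the transition state would be early holds: the saddle point is early.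

Last comes the height of the climb. For the energies, what follows is enthalpy at M06-2X/def2-TZVP on geometries from B3LYP-D3(BJ)/def2-SVP in the gas phase wherever nothing else is named, with each barrier counted from the complex of the two partners. The computed path ends with a reaction energy of -46.4 kcal/mol in enthalpy between the minima at the two ends of the path at M06-2X/def2-TZVP//B3LYP-D3(BJ)/def2-SVP in the gas phase. To reach the saddle point the system has to cross a 19.7 kcal/mol barrier in enthalpy above the complex of the two partners at M06-2X/def2-TZVP//B3LYP-D3(BJ)/def2-SVP in the gas phase. The blind forecast of 16.0 kcal/mol for the barrier in enthalpy above the complex of the two partners at M06-2X/def2-TZVP//B3LYP-D3(BJ)/def2-SVP in the gas phase was 3.7 kcal/mol too low.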